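Which bonds change in `COc1cccc([S@@H+:9][Si-:3](C)C)c1>>COc1cccc([S:9][SiH:3](C)C)c1`, and what barrier does this step have?

Si3-H9 has to be made and S9-H9 has to be broken. The step drawn here, read from left to right, is a shift of a hydrogen from sulfur to silicon in the Lewis adduct of a silylene with a single thiol molecule, the second half of the insertion into the S-H bond, computed in the gas phase. Let us read the two structures slowly, starting with the reactant. It is built on a benzene ring with two substituents meta to each other: a methoxy group on one ring carbon and S9 on the other. Look at S9 in this structure. It has three neighbours, namely that ring carbon, H9 and Si3, and it bears a formal positive charge. Its neighbour Si3 also has three neighbours, S9 and two methyl groups, and it bears a formal negative charge. Now turn to the product, a neutral molecule. There the former H9 is bonded to Si3, which has four neighbours and no formal charge. S9 has two neighbours, the ring carbon and Si3, and no formal charge either. The bond that breaks and the bond that forms share H9, and their other ends, S9 and Si3, are directly joined to each other.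

Every structure stays as optimised in the gas phase; a solvent model changes the energy alone; barriers are heights above the reactant at its lowest located minimum; one level serves throughout, B3LYP-D3(BJ)/def2-SVP, and the energies are electronic. For this step the calculation gives a barrier of 6.3 kcal/mol in the gas phase and of 8.0 kcal/mol in a conductor-like polarizable continuum model of toluene: a change of +1.7 kcal/mol. Taking the 141 counted steps of the class together, a median shift of +2.0 kcal/mol is found, and a span of +1.5 kcal/mol to +2.4 kcal/mol for eight of ten; this step, itself counted, lies within that span. When a further step of the class is taken up, add 2.0 kcal/mol to the value in the gas phase, and the result estimates that step's barrier in the conductor-like model of toluene, the margin being 0.5 kcal/mol, the span's greatest distance from the median; the margin speaks of the shift alone and leaves open whether the continuum model is right. For the step at hand, 6.3 kcal/mol plus 2.0 kcal/mol gives 8.3 kcal/mol, and the calculation in the conductor-like model of toluene has 8.0 kcal/mol, a distance of 0.3 kcal/mol, inside the margin; with nothing added the gap would be 1.7 kcal/mol.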